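The reactant `[CH:4]1=[CH:5][C@H:6](Cc2ccccc2)[CH2:9]1` holds a four-membered ring with one double bond, and a benzyl group is attached to that ring. The group stands on C6, a saturated ring carbon bonded to C5 and C9. Its phenyl ring is joined to C6 through one saturated carbon. C9 is a methylene carbon bonded to C4, and C5 and C4 carry the ring double bond. In the product `[CH2:9]=[CH:4]/[CH:5]=[CH:6]/Cc1ccccc1` the ring is gone. The chain now runs C6, C5, C4, C9, with the benzyl group on C6 and a methylene end at C9. C6-C9 breaks. C6-C5 rises to a double bond. C4-C9 rises to a double bond. C5-C4 drops to a single bond.

From these structures one would expect a thermal electrocyclic ring opening. The cost of stretching and twisting the ring bond should set the barrier until developing conjugation pays it back. Opening the four-membered ring should make this cheaper than a typical single-bond cleavage. The forecaster reasoned that the saturated carbon would insulate the phenyl ring from the reacting carbons. It thought that the benzyl group would act as an ordinary alkyl substituent. One such group rotating outward should bring the barrier slightly below that of the bare ring. The transition state should lie roughly midway, with the breaking bond lengthened but still present and the pi system partly delocalized. The forecaster argued that the energy released on opening would push it somewhat early, but that the stretching needed before conjugation develops would keep it near the middle. The forecaster pictured a single pericyclic event in which bond breaking and rotation would be coupled.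

The path can now be read from the reactant end to the product end. One convention applies throughout: energies are given in electronic energy at B3LYP-D3(BJ)/def2-SVP in the gas phase, unless something else is named, and a barrier is counted from the minimum at the reactant end of the path. For the bonds along the way, bond orders are Wiberg bond orders in the IAO basis. The discussion keeps to this one step and to C6-C9, whose length and bond order can be read at each point of the path.

Where does the transition state lie? The transition state lies at 46% of the stretch of the path in which the bonds change. The ring bond is the thing to inspect at the top of the climb, and the calculation finds that at 46% of the stretch of the path in which the bonds change the electronic energy at B3LYP-D3(BJ)/def2-SVP in the gas phase is 33.1 kcal/mol above the minimum at the reactant end of the path, with C6-C9 at 2.15 Å (bond order 0.60). The step has a barrier in electronic energy above the minimum at the reactant end of the path at B3LYP-D3(BJ)/def2-SVP in the gas phase that comes to 33.1 kcal/mol. Beside it stands a barrier in electronic energy above the minimum at the reactant end of the path at ωB97M-V/def2-TZVP//B3LYP-D3(BJ)/def2-SVP in the gas phase that comes to 35.1 kcal/mol. For the height of the climb, the blind forecast of 32.0 kcal/mol for the barrier in electronic energy above the minimum at the reactant end of the path at B3LYP-D3(BJ)/def2-SVP in the gas phase lies 1.1 kcal/mol under the calculated value and counts as a hit. The blind forecast that the transition state would be central holds: judged by how far the bond changes have come, the transition state is central.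

Past the saddle point, the same ring bond remains the one to watch. C6-C9 is half changed at 50% of the stretch of the path in which the bonds change. Toward the product end, at 94% of the stretch of the path in which the bonds change the electronic energy at B3LYP-D3(BJ)/def2-SVP in the gas phase is 15.5 kcal/mol above the minimum at the reactant end of the path, with C6-C9 at 2.50 Å (bond order 0.16). On the course of the bond changes, the blind forecast that the path would run in one stage holds: along the path the bonds change in one stage.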